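`CC(C)O[C@@H:1]1[CH:8]=[CH:6][CH2:2][S:9]1(=O)=O>>CC(C)O/[CH:1]=[CH:8]/[CH:6]=[CH2:2].O=[S:9]=O`

`CC(C)(C)[C@@H:1]1[CH:8]=[CH:6][CH2:2][S:9]1(=O)=O>>CC(C)(C)/[CH:1]=[CH:8]/[CH:6]=[CH2:2].O=[S:9]=O`

Read from left to right, both reactions drawn here are of one class: each is a cheletropic loss of sulfur dioxide from a 3-sulfolene to a diene.

The single change between the two structures is the group on C1: an isopropoxy group in the isopropoxy member, bound to C1 through its oxygen, and a tert-butyl group in the tert-butyl member, bound through its central carbon. The rest of the two reactants is the same. Each is a five-membered ring of four carbons and one sulfur, with two oxygens doubly bonded to the sulfur and one carbon-carbon double bond in the ring. In both drawings S9 is joined to C1 and C2, C8 to C1 and C6 to C2, and the ring double bond is C8-C6. C1 bears one hydrogen beside the varied group; C2 is a methylene carbon. In both members two bonds break as drawn, C1-S9 and C2-S9. C8-C6 drops to a single bond, C1-C8 rises to a double bond, and C6-C2 rises to a double bond. The varied group stands directly on a reacting atom: C1 is one of the two carbons whose bond to S9 breaks. The products of each reaction are sulfur dioxide, which holds S9, and an open-chain diene with the carbon sequence C1, C8, C6, C2, the varied group on its end carbon C1 and a methylene end at C2.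

The energies at both levels rest on the geometries optimised at B3LYP-D3(BJ)/def2-SVP; the barriers are given in electronic energy, in the gas phase; the zero of both barriers is the reactant at its lowest located minimum; gaps of 1.0 kcal/mol or less are left uncalled. At B3LYP-D3(BJ)/def2-SVP the calculation gives 11.8 kcal/mol for the isopropoxy member and 18.3 kcal/mol for the tert-butyl member, a gap of 6.5 kcal/mol with the isopropoxy member as the lower. The isopropoxy member comes to a barrier of 15.5 kcal/mol at B3LYP-D3(BJ)/def2-TZVP, the tert-butyl member to one of 22.0 kcal/mol; the isopropoxy member's is the lower by 6.5 kcal/mol. Between B3LYP-D3(BJ)/def2-SVP and B3LYP-D3(BJ)/def2-TZVP the two barriers move by +3.7 kcal/mol (the isopropoxy member) and +3.7 kcal/mol (the tert-butyl member): taken as the tert-butyl member's barrier less the isopropoxy member's, the gap is +6.5 kcal/mol before the change and after, the same to the tenth. Over 397 counted pairs, made of 293 reactions of this class, barriers move by 5.1 kcal/mol in the median, gaps by 0.5 kcal/mol, each taken without its sign; in eight of ten pairs the gap moves by 1.2 kcal/mol at most; among the 225 pairs with a called gap at B3LYP-D3(BJ)/def2-SVP the order is the same at B3LYP-D3(BJ)/def2-TZVP for 183, the other way round for none and too close to call for 42; this pair is one of those counted. With a further pair of the class in view, the estimate of the gap at B3LYP-D3(BJ)/def2-TZVP is the gap at B3LYP-D3(BJ)/def2-SVP, to within 1.2 kcal/mol in eight cases of ten; the barriers themselves move at least twice as far: 5.1 kcal/mol in the median against 0.5 kcal/mol; the 1.2 kcal/mol comes from the spread of the gaps' moves and says nothing of the error of either level. With 0.0 kcal/mol, the move of this pair's gap lies within the allowance of 1.2 kcal/mol; the order of the two holds, with the isopropoxy member the lower at B3LYP-D3(BJ)/def2-SVP as at B3LYP-D3(BJ)/def2-TZVP.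

How often such an estimate holds was counted on some computed cases of the class; for further cases it may hold less often.

With the geometries unchanged, a better level, ωB97M-V/def2-TZVP, gives barriers of 24.6 kcal/mol for the isopropoxy member and 31.0 kcal/mol for the tert-butyl member.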